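`N[N:4](N)[CH2:8]C[NH:9][CH:2]=O`

Start with a ring of four atoms, C8, N9, C2 and N4: every bond that changes in this reaction lies in it. Here is the reaction as drawn: `N[N:4](N)[CH2:8]C[NH:9][CH:2]=O>>C1[NH:9][CH2:8]1.N[N:4](N)[CH:2]=O`.

Read the left-hand side with me. N4 carries two amino groups and is bonded to C8. C8 is a methylene carbon, joined to a second methylene carbon that has no label. That unlabelled carbon is joined to N9, and N9 carries one hydrogen and the formyl carbon C2. C2 has a double bond to oxygen.

What do you find on the right-hand side? Two molecules. In `C1[CH2:8][NH:9]1`, C8, N9 and the unlabelled carbon make up a three-membered ring. In `N[N:4](N)[CH:2]=O`, the formyl carbon C2 is bonded to N4, and N4 has its two amino groups as before.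

Which bonds have to change to get from one side to the other? Count them with me. C8-N9 forms and N4-C2 forms: two new bonds. C8-N4 breaks and N9-C2 breaks: two bonds lost. Read off the drawing, the formyl group has changed its nitrogen, and so has C8. The amino groups and the carbon-oxygen double bond are drawn the same on both sides.

That leaves you with open questions. Where on the path does the transition state lie? How high is it? And do the four bonds change together or one after the other?

Two conventions for the walk along the path: the level is B3LYP-D3(BJ)/def2-SVP in the gas phase and the energies are given in electronic energy, unless something else is named; a barrier is counted from the minimum at the reactant end of the path. As for the bonds, the charges are IAO charges and the bond orders are of Wiberg's kind, in the IAO basis.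

Now watch N4 and its two neighbours in the ring, C8 and C2, and keep an eye on N9 as well. At 50% of the stretch of the path in which the bonds change the electronic energy at B3LYP-D3(BJ)/def2-SVP in the gas phase is 94.2 kcal/mol above the minimum at the reactant end of the path, with C8-N9 at 2.09 Å (bond order 0.37), N4-C2 at 1.64 Å (0.70), C8-N4 at 2.38 Å (0.39), N9-C2 at 1.48 Å (0.90).

Where is the transition state, then? The transition state comes at 55% of the stretch of the path in which the bonds change, and judged by how far the bond changes have come, the transition state is central.

How high is it? The climb comes out as a 95.9 kcal/mol barrier in electronic energy above the minimum at the reactant end of the path at B3LYP-D3(BJ)/def2-SVP in the gas phase. Right beside it stands a 97.7 kcal/mol barrier in electronic energy above the minimum at the reactant end of the path at ωB97M-V/def2-TZVP//B3LYP-D3(BJ)/def2-SVP in the gas phase.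

Turn now to the last question. Do the four bonds move as one, or does one trail another? Along the path the bonds change in one stage, and along the path N9-C2 lags behind N4-C2. Set N9-C2 beside the other bond that breaks. Along the path N9-C2 lags behind C8-N4.

Where do N4-C2 and N9-C2 each reach the middle of their change? N4-C2 reaches half of its change at 43% of the stretch of the path in which the bonds change, and N9-C2 reaches half of its change at 69% of that stretch.

Next look at N9 in the ring, with C8 on one side and C2 on the other. At 75% of the stretch of the path in which the bonds change the electronic energy at B3LYP-D3(BJ)/def2-SVP in the gas phase is 62.6 kcal/mol above the minimum at the reactant end of the path, with C8-N9 at 1.49 Å (bond order 0.94), N4-C2 at 1.49 Å (0.91), C8-N4 at 2.56 Å (0.02), N9-C2 at 1.75 Å (0.50). At 75% of that stretch the path is not yet at its end: the energy there lies 38.2 kcal/mol above the minimum at the product end of the path. The step has a 24.4 kcal/mol reaction energy in electronic energy between the minima at the two ends of the path at B3LYP-D3(BJ)/def2-SVP in the gas phase.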